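`N#Cc1ccc([N:8]=[N+:1]=[N-:2])cc1.COC[CH:6]=[CH2:9]>>COC[C@@H:6]1[N:2]=[N:1][N:8](c2ccc(C#N)cc2)[CH2:9]1`

`CC(C)(C)[N:8]=[N+:1]=[N-:2].COC[CH:6]=[CH2:9]>>COC[C@H:6]1[N:2]=[N:1][N:8](C(C)(C)C)[CH2:9]1`

One class holds both reactions shown: taken from left to right as drawn, either one is a 1,3-dipolar cycloaddition of an azide to an alkene.

Same in both reactions: the alkene partner, and an azide unit of three nitrogens in a chain, N8, N1 and N2. Left-hand side, for the 4-cyanophenyl member and the tert-butyl member alike: two separate molecules. One is the azide, with the formal positive charge on the central N1 and the formal negative charge on the terminal N2. The other is the alkene, with a terminal methylene carbon C9 double-bonded to C6, and a methoxymethyl group on C6.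

Right-hand side: one molecule, a ring of five atoms running N8, N1, N2, C6, C9, with both formal charges gone. New on this side are two bonds, N8-C9 and N2-C6. No link between two atoms is gone outright. N8-N1 drops to a single bond, and C9-C6 drops to a single bond.

The one thing changed between members is the group on N8: 4-cyanophenyl in one, tert-butyl in the other. On each side it sits directly on N8, an atom whose bonds change: the azide end on the left, a ring nitrogen on the right. In the 4-cyanophenyl member, a benzene ring carbon is bonded to N8, and the cyano group is further off, para to that carbon. In the tert-butyl member, a quaternary carbon is bonded to N8, and its three methyl groups are one bond further off.

Two reaction energies within 1.0 kcal/mol of each other are too close to call; otherwise the more negative one is named as the lower; both reaction energies are defined alike: the difference between the separate, relaxed molecules of the two sides, with the left-hand side subtracted; what is compared throughout is the reaction energy at B3LYP-D3(BJ)/def2-SVP in the gas phase; structures are not part of the comparison: reactants and products are those of B3LYP-D3(BJ)/def2-SVP, and so are the harmonic frequencies; the zero-point-corrected energy of a molecule is its electronic energy together with what its harmonic vibrations hold at absolute zero.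

The 4-cyanophenyl member's reaction energy in electronic energy amounts to -32.4 kcal/mol, the tert-butyl member's to -28.3 kcal/mol, so that the 4-cyanophenyl member lies 4.1 kcal/mol lower.

In the zero-point-corrected energy, -27.8 kcal/mol is computed as the reaction energy of the 4-cyanophenyl member, -23.6 kcal/mol as that of the tert-butyl member, so that the 4-cyanophenyl member lies 4.2 kcal/mol lower.

On paper, the tert-butyl member's reaction forwards and the 4-cyanophenyl member's backwards add up to an exchange, whose energy is the tert-butyl member's reaction energy less the 4-cyanophenyl member's.

On going from electronic energy to the zero-point-corrected energy the reaction energy of the 4-cyanophenyl member shifts by +4.6 kcal/mol, the one of the tert-butyl member by +4.7 kcal/mol; the difference between the two changes by 0.1 kcal/mol, from +4.1 kcal/mol to +4.2 kcal/mol.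

For this class the count runs over 837 pairs, which draw on 758 reactions: a pair's difference changes by a median of 0.2 kcal/mol, against 4.0 kcal/mol for a reaction energy alone, both as sizes; in eight pairs out of ten the change is 0.4 kcal/mol or less; a lower member is named in electronic energy in 574 pairs; in the zero-point-corrected energy that member stays lower in 556, gives way in none, and the call is too close in 18; this pair was itself counted for the class.

If a further pair from the class is to be judged, the difference in electronic energy is kept as the estimate in the zero-point-corrected energy, with 0.4 kcal/mol either way covering eight cases out of ten; the lower member stays the lower in 556 of 574 pairs that can be ranked; one reaction energy alone shifts by 4.0 kcal/mol in the median, at least double the 0.2 kcal/mol of a difference; the counts compare one setting with the other and give no verdict on the harmonic treatment.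

In this pair the difference changes by 0.1 kcal/mol, within the rule's 0.4 kcal/mol; in electronic energy as in the zero-point-corrected energy, the lower reaction energy belongs to the 4-cyanophenyl member.

How often such an estimate holds was counted on some computed cases of the class; for further cases it may hold less often.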